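On the board we have `CCC[C:6]1=[CH:4][CH2:5][S:9][CH:3]=[CH:2]1>>CCC/[C:6]([CH:4]=[CH2:5])=[CH:2]/[CH:3]=[S:9]`, and we read the substituents first. A propyl group sits on C6, and C6 carries the double bond to C4. C5 is the one methylene of the ring, joined to C4 on one side and to S9 on the other. S9 is also joined to C3, C3 carries the double bond to C2, and C2 is joined to C6. We count six ring atoms in the drawing.

As drawn, from left to right, this step is a six-electron ring opening of a 2H-thiopyran, in which the bond from sulfur to the saturated ring carbon breaks, to an open-chain thiocarbonyl compound with a cis middle double bond.

Comparing the two sides of the arrow, we see that S9-C5 breaks. C5-C4 rises to a double bond, C6-C2 rises to a double bond, and S9-C3 rises to a double bond. C4-C6 drops to a single bond, and C2-C3 drops to a single bond.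

What should we look for? From the structures one would expect the bond breaking and the shift of the double bonds to happen together, through a single cyclic transition state. The forecaster reasoned that the new carbon-sulfur double bond would be a poor pi bond, so the open chain should lie clearly uphill of the ring. The transition state should then resemble the open chain more than the ring. The forecaster judged that the same weak pi bond would push the barrier up as well.

Now we walk the path. For this walk, energies are given in electronic energy at B3LYP-D3(BJ)/def2-SVP in the gas phase and a barrier is counted from the minimum at the reactant end of the path, unless something else is named. Bond orders are Wiberg bond orders in the IAO basis and charges are IAO charges.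

Take S9-C5 as the bond to watch: the point at 3% of the stretch of the path in which the bonds change has an electronic energy at B3LYP-D3(BJ)/def2-SVP in the gas phase of 5.7 kcal/mol above the minimum at the reactant end of the path, with 1.98 Å for S9-C5 (bond order 0.93).

Where does the transition state lie? The transition state lies at 64% of the stretch of the path in which the bonds change.

The blind forecast that the transition state would be late holds: judged by how far the bond change has come at the transition state, 73% (under 40% early, over 60% late), the transition state is late; the per cent of the stretch says where it lies on the way, which is another measure.

And how does S9-C5 stand in that stretch? S9-C5 has made half of its change by 47% of the stretch of the path in which the bonds change.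

The blind forecast that the path would run in one stage holds: along the path the bonds change in one stage.

How high is the saddle point? One answer from the calculation is a 30.0 kcal/mol barrier above the minimum at the reactant end of the path, in electronic energy at ωB97M-V/def2-TZVP//B3LYP-D3(BJ)/def2-SVP in the gas phase. On the path itself we have a 22.6 kcal/mol barrier above the minimum at the reactant end of the path, in electronic energy at B3LYP-D3(BJ)/def2-SVP in the gas phase. The blind forecast of 33.0 kcal/mol for the barrier in electronic energy above the minimum at the reactant end of the path at B3LYP-D3(BJ)/def2-SVP in the gas phase proved 10.4 kcal/mol too high.

Downstream of the saddle point, S9-C5 is again the bond to look at: the point at 98% of the stretch of the path in which the bonds change has an electronic energy at B3LYP-D3(BJ)/def2-SVP in the gas phase of 21.2 kcal/mol above the minimum at the reactant end of the path, with 2.90 Å for S9-C5 (bond order 0.12). For the step as a whole, the calculation has a reaction energy that comes to 19.5 kcal/mol between the minima at the two ends of the path, in electronic energy at B3LYP-D3(BJ)/def2-SVP in the gas phase.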